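`Br[C:5]([CH:4]=[CH2:2])=[CH2:6].COc1ccccc1[CH:3]=[O:7]`

I start with what sits on the reacting atoms. Bromine sits on C5, between the methylene end C6 and the carbon C4. The other methylene end is C2, bound to C4. The aldehyde carbon C3 carries a hydrogen, the oxygen O7 and an aryl ring. On that ring, the carbon next to the one bound to C3 bears a methoxy group. The whole step as drawn is `Br[C:5]([CH:4]=[CH2:2])=[CH2:6].COc1ccccc1[CH:3]=[O:7]>>COc1ccccc1[C@@H:3]1[CH2:6][C:5](Br)=[CH:4][CH2:2][O:7]1`.

I read the changes off that drawing. Two bonds form: C6-C3 and C2-O7. C3-O7 drops to a single bond. C6-C5 drops to a single bond. C4-C2 drops to a single bond. C5-C4 rises to a double bond. Bromine stays on C5. As drawn, from left to right, this step is a hetero-Diels-Alder reaction of a diene with a heterodienophile.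

At the saddle point the reacting atoms form a ring of six atoms, and the shape is endo. That saddle point and the minima on both sides were optimised at B3LYP-D3(BJ)/def2-SVP. Every other level is a single point on those geometries. I have three questions. How high is the barrier at the level of the geometries? What does each other level give? How far does each value lie from the starting number?

I fix the convention now: the level is B3LYP-D3(BJ)/def2-SVP in the gas phase, the energies are given in electronic energy and a barrier is counted from the separated molecules, unless something else is named. My starting number is a 17.1 kcal/mol barrier at B3LYP-D3(BJ)/def2-SVP in the gas phase, in electronic energy, above the separated molecules. The first single point brings a 19.0 kcal/mol barrier at M06-2X/6-31G(d)//B3LYP-D3(BJ)/def2-SVP in the gas phase, in electronic energy, above the separated molecules. With the same functional on another basis set, I get a 22.2 kcal/mol barrier at M06-2X/def2-TZVP//B3LYP-D3(BJ)/def2-SVP in the gas phase, in electronic energy, above the separated molecules. Another functional on that basis set brings a 17.9 kcal/mol barrier at PBE0-D3(BJ)/def2-TZVP//B3LYP-D3(BJ)/def2-SVP in the gas phase, in electronic energy, above the separated molecules.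

Now the reaction energies, in the same order. For the level of the geometries I write down a reaction energy of -25.0 kcal/mol at B3LYP-D3(BJ)/def2-SVP in the gas phase, in electronic energy, between the separate, relaxed molecules of the two sides. The first single point brings a reaction energy of -31.8 kcal/mol at M06-2X/6-31G(d)//B3LYP-D3(BJ)/def2-SVP in the gas phase, in electronic energy, between the separate, relaxed molecules of the two sides. The second one gives a reaction energy of -26.7 kcal/mol at M06-2X/def2-TZVP//B3LYP-D3(BJ)/def2-SVP in the gas phase, in electronic energy, between the separate, relaxed molecules of the two sides. The third one gives a reaction energy of -29.0 kcal/mol at PBE0-D3(BJ)/def2-TZVP//B3LYP-D3(BJ)/def2-SVP in the gas phase, in electronic energy, between the separate, relaxed molecules of the two sides.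

Back to the barrier, and to my last question. I set each single point against the starting number, one at a time. With B3LYP-D3(BJ)/def2-SVP as the reference, M06-2X/6-31G(d)//B3LYP-D3(BJ)/def2-SVP gives a barrier, counted from the separated molecules, that is 1.9 kcal/mol higher, in electronic energy in the gas phase. I move to the second single point: with B3LYP-D3(BJ)/def2-SVP as the reference, M06-2X/def2-TZVP//B3LYP-D3(BJ)/def2-SVP gives a barrier, counted from the separated molecules, that is 5.1 kcal/mol higher, in electronic energy in the gas phase. I finish with the third: with B3LYP-D3(BJ)/def2-SVP as the reference, PBE0-D3(BJ)/def2-TZVP//B3LYP-D3(BJ)/def2-SVP moves the barrier, counted from the separated molecules, by no more than 0.8 kcal/mol, in electronic energy in the gas phase: the two values count as about the same.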